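`[H]/N=[C:5](/C)[CH2:2][C@@H:6](N)[OH:7]`

One bond has to be made, C5-O7, and two have to be broken, C2-C5 and C6-O7: `[H]/N=[C:5](/C)[CH2:2][C@@H:6](N)[OH:7]>>N[CH:6]=[CH2:2].[H]/N=[C:5](/C)[OH:7]`. The steps classed with this one are steps that start from one molecule, taken from two public data sets and computed anew; they share one pattern of bonds with it: a carbon-oxygen bond forms, a carbon-carbon bond breaks, a carbon-oxygen bond breaks and a carbon-carbon single bond becomes a double bond. For the class it counts which bonds change and which of them share an atom, nothing else in the molecule; no member has more than 10 non-hydrogen atoms.

The starting molecule, `[H]/N=[C:5](/C)[CH2:2][C@@H:6](N)[OH:7]`, is a short open chain with the methylene carbon C2 between C5 and C6. C5 is an imine carbon: it carries a methyl group and a double bond to a nitrogen that bears one hydrogen. C6 is a stereocentre and carries an amino group, one hydrogen and the hydroxyl group whose oxygen is O7. In the drawing O7 has no bond to C5; C2 and C6 stand between them. At the saddle point the reacting atoms C5, C2, C6 and O7 form a ring of four atoms. The one molecule comes apart into two. C6-C2 rises to a double bond, which gives `[CH2:2]=[CH:6]N`: a two-carbon unit with the amino group on C6 and two hydrogens on C2. The other fragment, `[H]/N=[C:5](/C)[OH:7]`, has the hydroxyl group on C5, where C2 stood, next to the methyl group and the imine nitrogen.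

Gas phase, electronic energies, barriers from the minimum at the reactant end of the path; the geometries come from B3LYP-D3(BJ)/def2-SVP. -2.0 kcal/mol: by so much this step's barrier moves from M06-2X/def2-TZVP, 66.3 kcal/mol, to ωB97M-V/def2-TZVP, 64.3 kcal/mol. That move has a median of -2.2 kcal/mol in its class (343 steps computed alike) and runs from -3.1 kcal/mol to -0.5 kcal/mol in eight of ten: this step lies inside that span. What carries over to a next step computed alike is the barrier at M06-2X/def2-TZVP plus the class's median, with an allowance of 1.7 kcal/mol, as an estimate of the barrier at ωB97M-V/def2-TZVP: in the class itself that held for eight of ten or more of the steps. For this step the sum of 66.3 kcal/mol and the median is 64.1 kcal/mol; the barrier at ωB97M-V/def2-TZVP is 64.3 kcal/mol, 0.2 kcal/mol away, within the allowance; without the median the distance is 2.0 kcal/mol. This step is one of the 343 steps counted.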